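`C/[N:8]=[C:4](\C)[C:9](N)=[C:6](C)C`

Look at the ring of four atoms at the saddle point of this step: N8, C4, C9 and C6, with every bond that changes lying inside it. Here is the reaction as drawn, and I want you to read it slowly: `C/[N:8]=[C:4](\C)[C:9](N)=[C:6](C)C>>C[N:8]1[C:6](C)(C)[C:9](N)=[C:4]1C`. What do you have on the left? An open chain. N8 carries a methyl group and is double-bonded to C4, C4 carries a methyl group and is joined to C9, C9 carries the amino group and is double-bonded to C6, and C6 carries two methyl groups. What do you have on the right? The chain has closed on itself, with N8 now bonded to C6. Read the changes off the drawing. C6-N8 forms. C9-C6 drops to a single bond. C9-C4 rises to a double bond. C4-N8 drops to a single bond. That makes one new bond and three bonds that change their order, with no bond broken.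

Where were these structures found? The saddle point and the minima on both sides were optimised at B3LYP-D3(BJ)/def2-SVP, and that is the geometry's own level. Every other level you meet today is a single point on those geometries: each structure keeps its own optimised shape, and what changes is the method for the energy. So three questions stand open. How high is the barrier to this ring closure? What is the reaction energy between the open chain and the ring? And how far do those two numbers differ from level to level?

The level is B3LYP-D3(BJ)/def2-SVP in the gas phase and the energies are given in electronic energy, unless something else is named; a barrier is counted from the minimum at the reactant end of the path. How high, then? The calculation gives a barrier of 39.5 kcal/mol in electronic energy above the minimum at the reactant end of the path at B3LYP-D3(BJ)/def2-SVP in the gas phase. And the two ends of the path? Next comes an 11.1 kcal/mol reaction energy in electronic energy between the minima at the two ends of the path at B3LYP-D3(BJ)/def2-SVP in the gas phase.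

Now turn to the first of the other levels. What you have is a barrier of 40.0 kcal/mol in electronic energy above the minimum at the reactant end of the path at B3LYP/def2-SVP//B3LYP-D3(BJ)/def2-SVP in the gas phase. For the two ends, you have an 11.3 kcal/mol reaction energy in electronic energy between the minima at the two ends of the path at B3LYP/def2-SVP//B3LYP-D3(BJ)/def2-SVP in the gas phase. At B3LYP-D3(BJ)/def2-SVP, in electronic energy, the D3(BJ) dispersion term moves the barrier, counted from the minimum at the reactant end of the path, by 0.5 kcal/mol, which counts as about the same.

Then comes the next level. What does the step look like there? You find a barrier of 43.1 kcal/mol in electronic energy above the minimum at the reactant end of the path at M06-2X/def2-TZVP//B3LYP-D3(BJ)/def2-SVP in the gas phase. For the two ends, you find a 10.7 kcal/mol reaction energy in electronic energy between the minima at the two ends of the path at M06-2X/def2-TZVP//B3LYP-D3(BJ)/def2-SVP in the gas phase. Set against B3LYP-D3(BJ)/def2-SVP, M06-2X/def2-TZVP//B3LYP-D3(BJ)/def2-SVP raises the barrier, counted from the minimum at the reactant end of the path, by 3.5 kcal/mol, both in electronic energy in the gas phase.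

One level remains. How high is the barrier now? You get a barrier of 41.3 kcal/mol in electronic energy above the minimum at the reactant end of the path at ωB97M-V/def2-TZVP//B3LYP-D3(BJ)/def2-SVP in the gas phase. For the two ends, you get a 9.8 kcal/mol reaction energy in electronic energy between the minima at the two ends of the path at ωB97M-V/def2-TZVP//B3LYP-D3(BJ)/def2-SVP in the gas phase. Set against B3LYP-D3(BJ)/def2-SVP, ωB97M-V/def2-TZVP//B3LYP-D3(BJ)/def2-SVP raises the barrier, counted from the minimum at the reactant end of the path, by 1.8 kcal/mol, both in electronic energy in the gas phase.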